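`O=[C:8]=[C:6](F)F.CO[C:7]#[CH:2]>>CO[C:7]1=[CH:2][C:8](=O)[C:6]1(F)F`

`COC[C:6](COC)=[C:8]=O.CO[C:7]#[CH:2]>>COC[C:6]1(COC)[C:8](=O)[CH:2]=[C:7]1OC`

As drawn, from left to right, either reaction is a [2+2] cycloaddition of a ketene with an alkyne to a cyclobutenone.

The one change between the two drawings sits on C6: the fluoro member has two fluorine atoms there, the methoxymethyl member two methoxymethyl groups, each held to C6 through its methylene carbon. C6 is a reacting atom: the changed groups sit directly on an atom that gains a bond. Each ketene is a chain of three atoms, with C6 double-bonded to C8 and C8 double-bonded to oxygen. The alkyne partner is the same molecule in the fluoro member and the methoxymethyl member: C7 and C2 are joined by a triple bond, C7 carries a methoxy group and C2 a hydrogen. In each reaction two bonds form, C6-C7 and C8-C2, and no bond breaks outright. C6-C8 drops to a single bond, and C2-C7 is left as a double bond. Each product is a four-membered ring with a ketone in it. Around the ring the atoms run C6, C7, C2, C8. C8 keeps its oxygen as the ketone, C7 keeps the methoxy group, C2 keeps its hydrogen, and C6 holds the pair of groups it came with.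

The kind of energy and the medium stay the same throughout: electronic energy, in the gas phase; at 1.0 kcal/mol or less a gap counts as too close to call; a barrier means, for both members, the height above the separated molecules; the geometries come from B3LYP-D3(BJ)/def2-SVP for both levels.

At M06-2X/def2-TZVP the calculation gives 2.8 kcal/mol for the fluoro member and 21.2 kcal/mol for the methoxymethyl member: the two lie 18.4 kcal/mol apart, and the fluoro member has the lower barrier.

At ωB97M-V/def2-TZVP one finds a barrier of 2.9 kcal/mol for the fluoro member and of 18.9 kcal/mol for the methoxymethyl member, a gap of 16.0 kcal/mol with the fluoro member as the lower.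

Between M06-2X/def2-TZVP and ωB97M-V/def2-TZVP the two barriers move by +0.1 kcal/mol (the fluoro member) and -2.3 kcal/mol (the methoxymethyl member); taken as the methoxymethyl member's barrier less the fluoro member's, the gap is +18.4 kcal/mol at M06-2X/def2-TZVP and +16.0 kcal/mol at ωB97M-V/def2-TZVP, a move of 2.4 kcal/mol.

Across 76 counted pairs of 65 reactions in this class, a gap moves by 0.6 kcal/mol in the median where a barrier moves by 0.6 kcal/mol (sizes alone), and by 1.2 kcal/mol or less in eight pairs of ten; the order that is called at M06-2X/def2-TZVP, in 64 pairs, stands at ωB97M-V/def2-TZVP in 64, is turned round in none and is too close to call in none; this pair is among those counted.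

Turning to a further pair of the class, the gap at ωB97M-V/def2-TZVP is usually found within 1.2 kcal/mol of the gap at M06-2X/def2-TZVP; a barrier's own median move, 0.6 kcal/mol, does not exceed a gap's 0.6 kcal/mol; how true either level is lies outside these numbers.

Here the gap moves by 2.4 kcal/mol, which is beyond the allowance of 1.2 kcal/mol; the fluoro member has the lower barrier at M06-2X/def2-TZVP and at ωB97M-V/def2-TZVP alike: the order holds.

How often such an estimate holds was counted on some computed cases of the class; for further cases it may hold less often.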